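`COC(=O)Oc1cc[c:9]([O:6]/[C:3](C(F)(F)F)=[N:7]/C)cc1`

C9-N7 has to form and C9-O6 has to break, and both bonds sit at the same ring carbon, C9. The reaction as drawn is `COC(=O)Oc1cc[c:9]([O:6]/[C:3](C(F)(F)F)=[N:7]/C)cc1>>COC(=O)Oc1cc[c:9]([N:7](C)[C:3](C(F)(F)F)=[O:6])cc1`. The step drawn here, read from left to right, is a Chapman rearrangement.

In the reactant, C9 carries O6, and O6 is bonded to C3. C3 bears the trifluoromethyl group and is drawn with a double bond to N7, and N7 carries a methyl group. In the product, N7 holds three single bonds: to C9, to C3 and to its methyl group. O6 is now bonded to C3 alone. O6-C3 rises to a double bond, and C3-N7 drops to a single bond. In the product, C3 and O6 make up an amide carbonyl group, with N7 as the amide nitrogen. The ring thus passes from O6 to N7, and C3 stays bonded to both atoms. The trifluoromethyl group stays on C3 and the methyl group stays on N7. The benzene ring has six carbon atoms. A methyl carbonate group stands para to C9, and it is drawn alike on both sides. The drawn structures give the bonds that change; the height of the barrier and the place of the transition state are open.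

Unless something else is named, an energy here is an electronic energy at B3LYP-D3(BJ)/def2-SVP in the gas phase, and a barrier is counted from the minimum at the reactant end of the path. Throughout, the bond orders are of Wiberg's kind, in the IAO basis. In the calculation, the atoms to watch are C9, N7 and O6: at 1% of the stretch of the path in which the bonds change the electronic energy at B3LYP-D3(BJ)/def2-SVP in the gas phase is 19.3 kcal/mol above the minimum at the reactant end of the path, with C9-N7 at 2.27 Å (bond order 0.05), C9-O6 at 1.45 Å (0.91).

How high is the barrier? The calculation gives a barrier of 44.0 kcal/mol in electronic energy above the minimum at the reactant end of the path at B3LYP-D3(BJ)/def2-SVP in the gas phase. Beside it stands a barrier of 45.1 kcal/mol in electronic energy above the minimum at the reactant end of the path at ωB97M-V/def2-TZVP//B3LYP-D3(BJ)/def2-SVP in the gas phase.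

Where along the path does the transition state lie? The transition state comes at 48% of the stretch of the path in which the bonds change, and judged by how far the bond changes have come, the transition state is central.

What do C9-N7 and C9-O6 look like at that point? At 48% of the stretch of the path in which the bonds change the electronic energy at B3LYP-D3(BJ)/def2-SVP in the gas phase is 44.0 kcal/mol above the minimum at the reactant end of the path, with C9-N7 at 1.92 Å (bond order 0.46), C9-O6 at 1.81 Å (0.50).

Next come C9, N7 and O6 once more: at 75% of that stretch the energy is 28.7 kcal/mol, with C9-N7 at 1.71 Å (bond order 0.80), C9-O6 at 2.04 Å (0.16). The point at 75% of that stretch is not the path's end: its energy stands 48.2 kcal/mol above the minimum at the product end of the path. The step as a whole comes out with a -19.5 kcal/mol reaction energy in electronic energy between the minima at the two ends of the path at B3LYP-D3(BJ)/def2-SVP in the gas phase.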